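`Clc1ccc([N:3]=[N+:9]=[N-:2])cc1.C[C:5]([N+](=O)[O-])=[CH2:6]>>C[C@:5]1([N+](=O)[O-])[N:2]=[N:9][N:3](c2ccc(Cl)cc2)[CH2:6]1`

`C[N:3]=[N+:9]=[N-:2].C[C:5]([N+](=O)[O-])=[CH2:6]>>C[N:3]1[N:9]=[N:2][C@:5](C)([N+](=O)[O-])[CH2:6]1`

The two reactions shown share their class: either one, taken from left to right as drawn, is a 1,3-dipolar cycloaddition of an azide to an alkene.

Same in both reactions: the left-hand side pairs an azide with one alkene, and the right-hand side is a single ring. In the azide the chain runs N3, N9, N2, with N2 at the open end. In the alkene, C5 carries a methyl group and a nitro group, and C6 is a methylene end, doubly bonded to C5. Note for later: the methyl on C5 has nothing to do with the name of the methyl member.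

Right-hand side of each: a ring of five atoms, running N3, N9, N2, C5, C6 and back to N3. Two bonds are new there, N3-C6 and N2-C5. N3-N9 drops to a single bond, and C6-C5 drops to a single bond as well. The formal plus charge on N9 and the formal minus charge on N2 are gone.

The one group that differs sits on N3, the azide end that ends up bonded to C6. In the 4-chlorophenyl member N3 carries a benzene ring through one ring carbon, and the chlorine stands para to that carbon, further off from the atoms whose bonds change. In the methyl member N3 carries a methyl group through its carbon. On the right-hand side the group is on N3 too, now a ring nitrogen bonded to N9 and C6, so in both members it sits directly on an atom whose bonds change.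

Which member has the lower, that is the more negative, reaction energy is said only for differences above 1.0 kcal/mol; both reaction energies are defined alike: the difference between the separate, relaxed molecules of the two sides, with the left-hand side subtracted; what is compared throughout is the electronic reaction energy at B3LYP-D3(BJ)/def2-SVP; the four numbers rest on the structures optimised in the gas phase.

For the reaction energy in the gas phase the calculation returns -26.9 kcal/mol for the 4-chlorophenyl member and -28.2 kcal/mol for the methyl member: the methyl member is lower in reaction energy by 1.3 kcal/mol.

In a conductor-like polarizable continuum model of acetonitrile, -28.0 kcal/mol is computed as the reaction energy of the 4-chlorophenyl member, -29.0 kcal/mol as that of the methyl member: too close to call, the difference being 1.0 kcal/mol.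

Subtracting the 4-chlorophenyl member's reaction energy from the methyl member's gives the energy of a formal exchange: the methyl member's reaction forwards, the 4-chlorophenyl member's backwards.

As the medium changes, the 4-chlorophenyl member's reaction energy shifts by -1.1 kcal/mol, the methyl member's by -0.8 kcal/mol; the difference was -1.3 kcal/mol and becomes -1.0 kcal/mol: a change of 0.3 kcal/mol.

For 837 counted pairs from 758 reactions of the class, a pair's difference changes by a median of 0.5 kcal/mol, against 1.0 kcal/mol for a reaction energy alone, both as sizes; in eight pairs out of ten the change is 1.3 kcal/mol or less; a lower member is named in the gas phase in 574 pairs; in the conductor-like model of acetonitrile that member stays lower in 505, gives way in 8, and the call is too close in 61; the pairs counted for the class include this pair.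

For a pair of the class that was not counted, estimate the difference in the conductor-like model of acetonitrile by the one in the gas phase; eight times out of ten the two lie within 1.3 kcal/mol; of the 574 ranked pairs the ranking survives in 505; a difference changes by 0.5 kcal/mol in the median, a reaction energy on its own shifts by 1.0 kcal/mol: at least twice as much; agreement between the two settings is counted; the accuracy of the continuum model is a separate matter.

In this pair the difference changes by 0.3 kcal/mol, within the rule's 1.3 kcal/mol; the methyl member lies lower in the gas phase, while in the conductor-like model of acetonitrile no lower member can be named.

How often such an estimate holds was counted on some computed cases of the class; for further cases it may hold less often.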